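On seeing `CCC[C:7]#[N+:6][S-:3].FC(F)[C:4]#[CH:1]>>CCC[c:7]1[n:6][s:3][cH:1][c:4]1C(F)F`, the forecaster thought of the five-membered ring that would close. As drawn, from left to right, this step is a 1,3-dipolar cycloaddition of a nitrile sulfide to an alkyne. Partner A is `CCC[C:7]#[N+:6][S-:3]`, which bears S3, N6 and C7, and partner B is `[CH:1]#[C:4]C(F)F`, which bears C1 and C4.

What do the drawn structures settle? Partner A carries the propyl group on C7, a triple bond from C7 to N6, a positive formal charge on N6 and a negative one on S3. Partner B has its triple bond between C4 and C1, with the difluoromethyl group on C4 and a hydrogen on C1. Two bonds form, C7-C4 and S3-C1, and the drawn ring runs S3, C1, C4, C7, N6 and back to S3. In the drawn product C7 keeps its propyl group, C4 keeps the difluoromethyl group, C1 keeps its hydrogen and N6 stays bonded to S3. The formal charges of partner A are gone in the drawn product.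

How high should the barrier be? The forecaster reasoned that the propyl group would raise the donor orbital of partner A. It reasoned that the difluoromethyl group would lower the acceptor orbital of partner B. The forecaster concluded that this pairing should keep the barrier down for two neutral closed-shell partners.

Where on the path should the transition state sit? The forecaster expected the closure of the new ring to release a great deal of energy. It judged that such a release and long forming bonds would place the transition state early.

How long should the forming bonds be? The forecaster reasoned that large, polarisable sulfur with its long bonds would keep S3-C1 stretched at the transition state. It expected C7-C4 to be the tighter contact, still stretched well past its final length.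

Start with the carbon-carbon contact. The optimised structure has C7-C4 measuring 2.37 Å at the transition state. The forecast of 2.20 Å for C7-C4 was 0.17 Å too short.

Now the contact to sulfur. The same structure has S3-C1 measuring 2.68 Å. The forecast of 2.55 Å for S3-C1 was 0.13 Å too short, which counts as a hit. The ring that closes has C7-C4 measuring 1.45 Å at the product end of the path and S3-C1 measuring 1.72 Å.

How far have the bonds come at the saddle point? By bond order is meant the Wiberg bond order in the IAO basis, by charge the IAO charge, at B3LYP-D3(BJ)/def2-SVP. The calculation assigns a C7-C4 bond order of 0.21 at the transition state and an S3-C1 bond order of 0.25. The two triple bonds of the drawn partners stand at a C7-N6 bond order of 2.24 and a C4-C1 bond order of 2.60. C7-C4 has made 17% of its change in bond order, and S3-C1 has made 20% of its change in bond order. The two forming bonds have made 19% of their change in bond order on average. Along the path the bonds change in one stage. The blind forecast that the transition state would be early holds: the transition state is early.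

Which way does charge pass between the partners? Partner A has the HOMO of partner A at -5.7 eV at B3LYP-D3(BJ)/def2-SVP, and partner B has the LUMO of partner B at -0.1 eV at B3LYP-D3(BJ)/def2-SVP. The gap from the HOMO of partner A to the LUMO of partner B at B3LYP-D3(BJ)/def2-SVP, 5.6 eV, is smaller than the gap from the HOMO of partner B to the LUMO of partner A at B3LYP-D3(BJ)/def2-SVP, 8.2 eV. Partner A has given up 0.11 e of charge at the transition state, and partner B has taken up 0.11 e of charge at the transition state. The sulfur end shows -0.16 e on S3 at the reactant end of the path and 0.02 e on S3 at the transition state.

What remains is the height of the path. The level is ωB97M-V/def2-TZVP//B3LYP-D3(BJ)/def2-SVP in the gas phase and the energies are given in electronic energy, unless something else is named; a barrier is counted from the complex of the two partners. The two ends of the path stand apart by a reaction energy of -82.8 kcal/mol in electronic energy between the minima at the two ends of the path at ωB97M-V/def2-TZVP//B3LYP-D3(BJ)/def2-SVP in the gas phase. The climb comes out as a barrier of 13.1 kcal/mol in electronic energy above the complex of the two partners at ωB97M-V/def2-TZVP//B3LYP-D3(BJ)/def2-SVP in the gas phase. The blind forecast of 12.0 kcal/mol for the barrier in electronic energy above the complex of the two partners at ωB97M-V/def2-TZVP//B3LYP-D3(BJ)/def2-SVP in the gas phase was 1.1 kcal/mol too low, which counts as a hit.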